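Question: which bonds are made and broken between the named atoms of `CC[C:6]1=[CH:1][CH2:10][CH:5]=[C:9](C)[CH2:8]1>>CC[c:6]1[cH:1][cH:10][cH:5][c:9](C)[cH:8]1.[H][H]`, and what sits at the reacting atoms? As drawn, from left to right, this step is a loss of dihydrogen from a cyclohexa-1,4-diene to an arene. H10-H8 has to be made, and H10-C10 and C8-H8 have to be broken. C10 and C8 are the two methylene carbons of the six-membered ring of the diene `CC[C:6]1=[CH:1][CH2:10][CH:5]=[C:9](C)[CH2:8]1`, each with one further hydrogen. C6, a neighbour of C8, bears the ethyl group; C9, the other neighbour of C8, bears the methyl group. C1 and C5, the neighbours of C10, each bear one hydrogen. C1-C6 and C9-C5 are drawn double in the diene, and C10-C1, C10-C5, C6-C8 and C8-C9 single. Each of them is drawn alike as a ring bond of the arene `CC[c:6]1[cH:1][cH:10][cH:5][c:9](C)[cH:8]1`, and H10 and H8 make up the dihydrogen `[H][H]`. Nothing was optimised in a solvent model: the gas-phase geometries are kept, and the energy in such a model is computed on them as they are; as its zero a barrier has the reactant at its lowest located minimum; the level is B3LYP-D3(BJ)/def2-SVP throughout, and the kind of energy is electronic. The barrier of this step is 46.8 kcal/mol in the gas phase, 46.6 kcal/mol in a conductor-like polarizable continuum model of toluene; the shift with the change of medium is -0.2 kcal/mol. In the class as counted, 117 steps, this change of medium moves the barrier by -0.2 kcal/mol in the median; -0.3 kcal/mol to -0.1 kcal/mol covers eight of ten steps; this step belongs to those counted and lies within that span. When a further step of the class is taken up, its barrier in the gas phase less 0.2 kcal/mol stands for the one in the conductor-like model of toluene, in most cases within 0.1 kcal/mol (so far does the span reach from its median); what the margin covers is the shift's spread among the counted steps, not a model's error. For the step at hand, 46.8 kcal/mol less 0.2 kcal/mol gives 46.6 kcal/mol, the very value computed in the conductor-like model of toluene, to the tenth; the barrier in the gas phase, left as it is, lies 0.2 kcal/mol from the value computed in the conductor-like model of toluene.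

How often such an estimate holds was counted on some computed cases of the class; for further cases it may hold less often.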